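`O=[C:9]=[CH:7]F.C1CCC(C[CH:5]=[O:6])C1`

One group separates the two reactions. The carbon C7 of the first partner carries fluorine in the fluoro member, `O=C=CF`, and chlorine in the chloro member, `O=C=CCl`; the second partner, `O=CCC1CCCC1`, is the same aldehyde in both. For the fluoro member the whole step is written `O=[C:9]=[CH:7]F.C1CCC(C[CH:5]=[O:6])C1>>O=[C:9]1[C@H:7](F)[C@H:5](CC2CCCC2)[O:6]1`, and the chloro member differs from it in that one atom alone.

Where does the halogen sit relative to the reacting atoms? Two bonds form, C7-C5 and C9-O6, while C7-C9 and C5-O6 each drop to a single bond. The halogen stands directly on C7, an atom that gains a bond, and C9, at the other new bond, is its neighbour. The product of the fluoro member, `O=C1O[C@@H](CC2CCCC2)[C@H]1F`, holds a four-membered ring, and the chloro member closes the same ring in `O=C1O[C@@H](CC2CCCC2)[C@H]1Cl`.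

Three things are open. How high is the barrier with each halogen? What do the new bonds and the charges look like at each transition state? Where does each path end?

Begin with the barrier. Unless something else is named, an energy here is an electronic energy at ωB97M-V/def2-TZVP on geometries from B3LYP-D3(BJ)/def2-SVP in the gas phase, and a barrier is counted from the complex of the two partners. In the calculation, from the fluoro member to the chloro member the barrier in electronic energy above the complex of the two partners at ωB97M-V/def2-TZVP//B3LYP-D3(BJ)/def2-SVP in the gas phase goes up by 3.6 kcal/mol, from 17.6 kcal/mol to 21.2 kcal/mol.

Now the transition states, each in turn. The charges are IAO charges and the bond orders are of Wiberg's kind, in the IAO basis, at B3LYP-D3(BJ)/def2-SVP. The transition state is early in both members.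

The group was changed on C7, and the bond that C7 is making is C7-C5. How does that bond compare between the members, and how do the charges on C5 and O6 compare? Side by side, the two members are about the same in the C7-C5 distance, the charge on C5 and the charge on O6, all at the transition state.

The second new bond is C9-O6, which joins the neighbour of C7 to the aldehyde oxygen. How long is it in each optimised structure? In the calculation, C9-O6 at the transition state of the fluoro member, 1.84 Å, is longer than that bond at the transition state of the chloro member, 1.78 Å.

What charge sits on the two carbons of the first partner? On the carbon bearing the halogen, the charge on C7 at the transition state of the chloro member, -0.34 e, is more negative than that at the transition state of the fluoro member, -0.04 e. For the neighbouring carbon the structures show C9 with a charge of 0.42 e at the transition state of the fluoro member and C9 with a charge of 0.44 e at the transition state of the chloro member.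

Where does each path end? Both paths close on the ring drawn above. The reaction energy in electronic energy between the minima at the two ends of the path at ωB97M-V/def2-TZVP//B3LYP-D3(BJ)/def2-SVP in the gas phase for the chloro member, -33.9 kcal/mol, is higher than that for the fluoro member, -39.6 kcal/mol.

The barriers also have a second reading. The fluoro member has a barrier of 15.8 kcal/mol in electronic energy above the complex of the two partners at B3LYP-D3(BJ)/def2-SVP in the gas phase for the fluoro member. The chloro member has a barrier of 19.5 kcal/mol in electronic energy above the complex of the two partners at B3LYP-D3(BJ)/def2-SVP in the gas phase for the chloro member.

Does the C9-O6 distance go along with the barrier in this pair?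

In this pair the lower barrier in electronic energy above the complex of the two partners at ωB97M-V/def2-TZVP//B3LYP-D3(BJ)/def2-SVP in the gas phase goes with the longer C9-O6 distance at the transition state.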